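Which bonds form and which break in each of the two reactions? The first reaction is `C[CH:9](N)[C:8](OO)=[CH2:11]>>C[C@:9]1(N)[CH2:11][C@H:8]1OO`. Here C8-H9 and C9-C11 form, and C9-H9 breaks: two new bonds, one lost, in the same step. C8-C11, drawn double on the left, drops to a single bond. The second reaction is `[H]/[O+]=[C-:5]/[C:10](=[CH:2]\C)[CH3:7]>>C[CH:2]([C:10]#[C:5]O)[CH3:7]`. Here C2-C7 forms and C7-C10 breaks: one new bond, one lost. C2-C10 and the bond from C5 to oxygen, both drawn double on the left, drop to single bonds, and C5-C10, drawn single on the left, stands as a triple bond on the right.

I go through these two the way I go through any substrate on my desk: group by group, then what has moved. The starting material of the first reaction is a chain of four carbons. C9 carries a methyl group, an amino group and the hydrogen H9. Its neighbour C8 carries a hydroperoxy group and is double-bonded to C11, the methylene end of the alkene. The amino group stays on C9 and the hydroperoxy group stays on C8 from one side of the arrow to the other. The atom on the move is H9, which goes from C9 to the neighbouring C8. C9 then takes up C11 in its place. What is there at the end that was absent at the start is a three-membered carbon ring, made of C8, C9 and C11, with C11 as its methylene corner. The alkene has gone, and the product has no double bond between carbons anywhere. C9 now bears methyl, amino, C8 and C11, and C8 bears hydroperoxy, the former H9, C9 and C11, and the product is drawn with a defined configuration at both carbons. At the transition state the reacting atoms form a ring of four atoms.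

The starting material of the second reaction is an odd thing to draw. Its chain ends at C5, a carbon with a formal minus charge and no hydrogen on it, double-bonded to an oxygen that has a formal plus charge and one hydrogen. C5 is joined to C10, which carries the methyl group C7 and is double-bonded to C2. C2 carries one hydrogen and a methyl group of its own. The group on the move here is C7, which goes from C10 to the neighbouring C2. On the right C2 bears two methyl groups and one hydrogen, an isopropyl group on C10. At the other end of the molecule, C5 bears a hydroxyl group: the oxygen keeps its hydrogen, and the two formal charges are gone. What is there at the end that was absent at the start is a carbon-carbon triple bond with a hydroxyl group on it, in an open chain. At the transition state three of the four named atoms form a ring, and a bond that changes lies outside it.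

Now the two drawings next to each other. In both, one group leaves a carbon and lands on the carbon next door, a hydrogen in one case and a methyl group in the other. In both, a carbon-carbon double bond of the starting material ends as a single bond. Beyond that they part ways. The first reaction builds a ring, and the second builds a triple bond and leaves the chain open. The first reaction starts from a neutral molecule with no formal charges, and the second starts with a plus and a minus on neighbouring atoms. The first molecule has four carbons, one nitrogen and two oxygens, and the second has five carbons and one oxygen. Bonds to hydrogen can be counted straight off the page. The starting material of the first reaction has nine: three on the methyl group, one on the chain carbon beside it, two on nitrogen, two on the alkene end and one on oxygen. Its product has nine too. The second reaction has eight on each side, six of them on the two methyl groups, one on C2 and one on oxygen. Side by side, one or more of the bonds that form or break in the first reaction end at a hydrogen atom, in the second reaction none does; both start from one molecule and end as one; the two are paired because their electronic barriers lie within 5.0 kcal/mol, their heavy atoms within three, they share no molecule and are not of one class.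

Each reaction is one molecule rearranging its own atoms along one path from the left of the arrow to the right. The level is ωB97M-V/def2-TZVP on geometries from B3LYP-D3(BJ)/def2-SVP in the gas phase throughout; each barrier is counted from the minimum at the reactant end of the path. A frequency calculation at B3LYP-D3(BJ)/def2-SVP gives the zero-point and thermal terms; the temperature is 298.15 K. The first reaction's barrier in kcal/mol: electronic energy 58.9; with zero-point energy 55.0; enthalpy 54.7; free energy (harmonic, 1 atm) 55.4; free energy (low modes after Grimme, 1 M) 55.2. The second reaction's barrier in kcal/mol: electronic energy 58.6; with zero-point energy 56.2; enthalpy 56.3; free energy (harmonic, 1 atm) 55.9; free energy (low modes after Grimme, 1 M) 56.2.

Each drawing has a single molecule on its left. From 1 atm to 1 M neither free-energy barrier moves: in each reaction one species becomes one saddle point. The low modes' treatment after Grimme moves the first reaction's barrier by -0.2 and the second's by +0.3 kcal/mol in the last step, apart from the standard state. The two barriers lie within 1.0 kcal/mol of each other at both ends of the series, in electronic energy and in free energy (low modes after Grimme, 1 M). Step by step, the first reaction's barrier less the second's changes by -1.5 with zero-point energy, by -0.4 on the way to enthalpy, by +1.1 on the way to free energy and by -0.5 kcal/mol in the last step: together -1.3 kcal/mol, from +0.3 kcal/mol in electronic energy to -1.0 kcal/mol in free energy (low modes after Grimme, 1 M); a plus raises the first reaction's barrier against the second's. No other step moves the gap as far as zero-point energy does; among pairs of this kind (a hydrogen at the changing bonds in one reaction alone; both from one molecule to one) drawn as this one is, computed alike, in which one step leads at all, it is that step in 74 of every 100; the parts of zero-point energy and of the step to free energy have opposite signs. With zero-point energy the first reaction's barrier changes by -3.9 and the second reaction's by -2.4 kcal/mol: the lower step, by 1.5 kcal/mol, is the first reaction's.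

C9-H9 breaks at the carbon that bears the methyl and amino groups, right beside C8 and its hydroperoxy group. Above 2,500 cm-1 the first reaction has nine modes in the reactant and eight at the saddle point, the second eight and eight; in both the first count equals the number of bonds to hydrogen atoms; in the first reaction one bond to hydrogen breaks, C9-H9, and one such mode is missing at the saddle point; in the second reaction none breaks and none is missing. Stretches of the bonds to hydrogen stand on one side of the count and everything else on the other: of the two zero-point steps the modes above 2,500 cm-1 give -4.7 in the first reaction and 0.0 kcal/mol in the second, 4.7 kcal/mol apart, the lower in the first reaction; all other modes together give +0.8 in the first and -2.4 kcal/mol in the second. Back at the two drawings, with a hydrogen on the move in one and a methyl group on the move in the other, in this pair, as in 79 of 100 of its kind, the lower zero-point step is that of the reaction with a hydrogen among the atoms whose bonds form or break; here every pair of the kind is counted, whichever step leads, and only the two zero-point steps are compared. Stretches of bonds to hydrogen make up the modes above 2,500 cm-1; the first reaction's saddle point has one such stretch fewer than the reactant, that of the bond to hydrogen that breaks, and that stretch's zero-point energy comes off the barrier; of the 4.7 kcal/mol that the modes above 2,500 cm-1 put between the two zero-point steps, all other modes together take back 3.2 kcal/mol.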